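A: The forecaster could see the structures, which bonds change, the level and the medium. It could see no number of the calculation. The whole step, with its labels, is `O=C1OCCc2c1cccc2/[CH:4]=[N:5]/c1ccc(F)cc1.O=[C:10]([C@@H]1CCC[N:1]1[C:9]1=[CH:3]COCC1)[OH:8]>>O=C1OCCc2c1cccc2[C@H:4]([NH:5]c1ccc(F)cc1)[C@H:3]1COCC/[C:9]1=[N+:1]1\CCC[C@H]1[C:10](=O)[O-:8]`.

B: What kind of step is that?

A: In kind, the step is an addition of a proline enamine to an imine.

B: Which atoms take part?

A: C4 is the imine carbon, doubly bonded to N5, and N5 carries the fluorophenyl ring. C4 stands on the aryl ring of the lactone. C3 is a ring carbon of the enamine, doubly bonded to C9, and C9 carries the proline nitrogen N1. H8 sits on O8 of the carboxylic acid on the proline ring. Two bonds form, C4-C3 and N5-H8, and H8-O8 breaks. In the product C9-C3 and C4-N5 drop to single bonds and N1-C9 rises to a double bond, with a positive charge on N1 and a negative charge on O8.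

B: How did the forecaster picture the barrier?

A: It reasoned that the acid and the imine would attract each other strongly, and that contact between the two partners would offset much of the intrinsic cost. It expected a positive barrier all the same, from the charge separation and the lost enamine conjugation.

B: And C4-C3?

A: The forecaster argued that the separated charges needed considerable bond formation before the ion pair repaid them. It expected a well-formed C4-C3 bond at the transition state.

B: And the proton?

A: The forecaster mistakenly judged the imine nitrogen much more basic than the carboxylate, though in the gas phase a free carboxylate is a stronger base than a neutral N-aryl imine. It reasoned that protonation made the attack possible. It expected the proton to be mostly transferred to N5 and shared with O8.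

B: What did the calculation give?

A: The source of geometries and energies is the neural network potential OrbMol v2. Throughout, the measure is electronic energy in the gas phase, the zero the separated molecules, where nothing else is named. The step has a barrier of 6.8 kcal/mol. The blind forecast of 7.0 kcal/mol for the barrier turned out 0.2 kcal/mol too high. Only one starting conformer was followed.

B: How far apart are C4 and C3 at the saddle point?

A: The optimised structure has a C4-C3 distance of 2.24 Å at the transition state. The forecast of 2.05 Å for C4-C3 turned out 0.19 Å too short. The product has a C4-C3 distance of 1.61 Å at the product end of the path.

B: And the other bonds in that picture?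

A: Bond orders are Wiberg's, from GFN2-xTB. The transition state has a bond order of 0.33 for C4-C3 at the transition state. On the enamine side it shows a bond order of 1.38 for C9-C3 and a bond order of 1.37 for N1-C9. On the imine and acid side it shows a bond order of 1.38 for C4-N5 and a bond order of 1.43 for O8-C10.

B: And the proton in that picture?

A: In the reactant H8 sits on O8, with an H8-O8 distance of 0.97 Å at the reactant end of the path. The transition state has an H8-O8 distance of 1.71 Å at the transition state and a bond order of 0.07 for H8-O8. On the nitrogen side, the product has an N5-H8 distance of 1.02 Å at the product end of the path. The transition state has a bond order of 0.82 for N5-H8 at the transition state and an N5-H8 distance of 1.04 Å at the transition state. The forecast of 1.20 Å for N5-H8 turned out 0.16 Å too long. The potential was fitted to reproduce ωB97M-V/def2-TZVPD. A fit to DFT on like steps lowered the energy of the saddle point by three tenths of a kcal/mol.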